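`C[C:5]#[N+:7][O-:6].C[CH:2]=[S:9]`

Let me start with what is drawn. C5 carries a methyl group and is joined to N7 by a triple bond. N7 holds the formal positive charge. O6 sits on N7 and holds the formal negative charge. That is one partner, whose reacting core is a chain of three heavy atoms: C5, N7, O6. In the other partner, C2 carries a methyl group and a hydrogen, and it is doubly bonded to S9.

I write the step out: `C[C:5]#[N+:7][O-:6].C[CH:2]=[S:9]>>C[C:5]1=[N:7][O:6][C@@H:2](C)[S:9]1`

As drawn, from left to right, this step is a 1,3-dipolar cycloaddition of a nitrile oxide to a thiocarbonyl group.

Now I read the bonds. C5 ends up joined to S9, so C5-S9 forms. O6 ends up joined to C2, so O6-C2 forms. That makes two new bonds, and they close a ring. I count its members: C5, N7, O6, C2, S9. Five. The methyl groups stay on C5 and C2. S9-C2 drops to a single bond. C5-N7 is drawn triple on the left and double on the right. N7 and O6 lose their formal charges, and the ring is drawn neutral. C2 now carries a hydrogen, a methyl group, O6 and S9, four different groups, and the drawing marks it as a stereocentre.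

That settles the drawing. What stays open is how the energy runs along the path, and I will take that point by point.

I need my terms now: the level is B3LYP-D3(BJ)/def2-SVP in the gas phase and the energies are given in electronic energy, unless something else is named; a barrier is counted from the complex of the two partners. One more term: the bond orders are of Wiberg's kind, in the IAO basis.

I begin with the pair C5 and S9, and the pair O6 and C2. At 1% of the stretch of the path in which the bonds change the electronic energy at B3LYP-D3(BJ)/def2-SVP in the gas phase is 2.5 kcal/mol above the complex of the two partners, with C5-S9 at 2.89 Å (bond order 0.04), O6-C2 at 2.61 Å (0.07).

How high is the barrier? The climb comes out as a barrier in electronic energy above the complex of the two partners at B3LYP-D3(BJ)/def2-SVP in the gas phase that comes to 6.6 kcal/mol. Beside it stands a barrier in electronic energy above the complex of the two partners at ωB97M-V/def2-TZVP//B3LYP-D3(BJ)/def2-SVP in the gas phase that comes to 7.8 kcal/mol. Along the path the bonds change in one stage.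

Where does the transition state lie? The transition state lies at 36% of the stretch of the path in which the bonds change.

How far have the bond changes come there? Judged by how far the bond changes have come at the transition state, 25% on average (under 40% early, over 60% late), the transition state is early; the per cent of the stretch says where it lies on the way, which is another measure.

I look again at the pair C5 and S9, and the pair O6 and C2. At 36% of the stretch of the path in which the bonds change the electronic energy at B3LYP-D3(BJ)/def2-SVP in the gas phase is 6.6 kcal/mol above the complex of the two partners, with C5-S9 at 2.48 Å (bond order 0.26), O6-C2 at 2.27 Å (0.24).

Still, the point at 36% of that stretch is not the path's end: its energy stands 41.2 kcal/mol above the minimum at the product end of the path. The calculation gives a reaction energy of -34.6 kcal/mol in electronic energy between the minima at the two ends of the path at B3LYP-D3(BJ)/def2-SVP in the gas phase. For steps of this kind the more reliable ωB97M-V/def2-TZVP puts the reaction energy about 10 kcal/mol lower than B3LYP-D3(BJ)/def2-SVP does, which would make it about -45 kcal/mol for this step.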